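`C[Si](C)(C)C[C:2](=O)[O:5]/[CH:6]=[CH:8]\[CH:3]=[N:4]\C>>C[Si](C)(C)C[C:2](=O)[N:4](C)/[CH:3]=[CH:8]\[CH:6]=[O:5]`

`CC(C)C[C:2](=O)[O:5]/[CH:6]=[CH:8]\[CH:3]=[N:4]\C>>CC(C)C[C:2](=O)[N:4](C)/[CH:3]=[CH:8]\[CH:6]=[O:5]`

The pair shown is made of two reactions of a single class: each time, from left to right as drawn, a 1,5-shift of an acyl group from oxygen to nitrogen.

The single change between the two structures is the group on C2: a (trimethylsilyl)methyl group in the (trimethylsilyl)methyl member, an isobutyl group in the isobutyl member. On the left-hand side of each reaction stands an enol ester: the carbonyl carbon C2 is bonded to O5, O5 to C6, C6 is double-bonded to C8, C8 is bonded to C3, and C3 is double-bonded to N4, which carries a methyl group. On the right-hand side stands a molecule with an amide at one end and an aldehyde at the other: the carbonyl carbon C2 is bonded to N4, N4 to C3, C3 is double-bonded to C8, C8 is bonded to C6, and C6 is double-bonded to O5. In both reactions N4-C2 forms and O5-C2 breaks; C3-C8 rises to a double bond and C6-O5 rises to a double bond; N4-C3 drops to a single bond and C8-C6 drops to a single bond. On each side the changed group sits directly on C2, one of the atoms whose bonds change, through a methylene carbon. Next to that methylene stands silicon with three methyl groups in the (trimethylsilyl)methyl member, and carbon with two methyl groups and one hydrogen in the isobutyl member.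

Neither the level nor the medium changes: each number is a reaction energy at B3LYP-D3(BJ)/def2-SVP in the gas phase; reactants and products keep the structures optimised at B3LYP-D3(BJ)/def2-SVP, where their harmonic frequencies are computed as well; a reaction energy is, for both members, the difference between the reactant and the product, each at its lowest located minimum, left-hand side subtracted from right-hand side; reaction energies are ranked with their signs, the more negative being the lower, and not ranked at 1.0 kcal/mol or less apart; free energy is meant at 298.15 K, with each molecule as an ideal gas at 1 atm.

The (trimethylsilyl)methyl member's reaction energy in electronic energy amounts to -6.1 kcal/mol, the isobutyl member's to -7.9 kcal/mol; the difference comes to 1.8 kcal/mol, and the lower value belongs to the isobutyl member.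

In free energy the reaction energy of the (trimethylsilyl)methyl member is -4.3 kcal/mol and that of the isobutyl member -6.2 kcal/mol, so that the isobutyl member lies 1.9 kcal/mol lower.

The isobutyl member's reaction energy less the (trimethylsilyl)methyl member's equals the energy of an exchange on paper, in which the isobutyl member's reaction runs forwards and the (trimethylsilyl)methyl member's backwards.

On going from electronic energy to free energy the reaction energy of the (trimethylsilyl)methyl member shifts by +1.8 kcal/mol, the one of the isobutyl member by +1.7 kcal/mol; the difference between the two changes by 0.1 kcal/mol, from -1.8 kcal/mol to -1.9 kcal/mol.

For this class the count runs over 169 pairs, which draw on 148 reactions: this change of the kind of energy shifts a reaction energy by 1.5 kcal/mol and the difference within a pair by 0.6 kcal/mol, median sizes; in eight pairs out of ten the difference changes by at most 1.1 kcal/mol; 108 pairs can be ranked in electronic energy, and in free energy the ranking is unchanged in 98, reversed in none and lost, as too close, in 10; this pair was itself counted for the class.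

For a pair of the class that was not counted, take the difference as it stands in electronic energy and use that value in free energy: eight pairs out of ten stay within 1.1 kcal/mol; of the 108 ranked pairs the ranking survives in 98; a difference changes by 0.6 kcal/mol in the median, a reaction energy on its own shifts by 1.5 kcal/mol: at least twice as much; the 1.1 kcal/mol reflects how the differences scatter, not how accurate the harmonic treatment is.

Carried over unchanged, this pair's difference would be off by 0.1 kcal/mol, within the 1.1 kcal/mol allowed; the isobutyl member stays the lower member, in electronic energy and in free energy.

How often such an estimate holds was counted on some computed cases of the class; for further cases it may hold less often.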